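`C=C[C:4]#[N+:9][O-:6].COC[C:7]#[N:1]`

How far along its path from the reactants to the product does the saddle point of this step lie, and where does that stand among steps of its class?

The ring in which the bonds change has five atoms at the saddle point, C4, N9, O6, C7 and N1, and they carry these labels in the reaction as drawn: `C=C[C:4]#[N+:9][O-:6].COC[C:7]#[N:1]>>C=C[c:4]1[n:9][o:6][c:7](COC)[n:1]1`.

The step drawn here, read from left to right, is a 1,3-dipolar cycloaddition of a nitrile oxide to a nitrile.

Take the left side one molecule at a time. The nitrile oxide `C=C[C:4]#[N+:9][O-:6]` brings a chain of three reacting atoms: C4 is triply bonded to N9, N9 carries the formal positive charge, and O6, bonded to N9, carries the formal negative charge. C4 bears a vinyl group, and the carbon-carbon double bond of that group stands directly on the reacting carbon. The nitrile `COC[C:7]#[N:1]` brings the other two atoms, with C7 triply bonded to N1. C7 bears a methoxymethyl group: a methylene carbon stands on C7, and that carbon carries the ether oxygen with its methyl group. N1 has no substituent, and its only neighbour as drawn is C7. N9 and O6 have no substituent either.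

Now read the bonds across the arrow. C4-N1 forms, a new bond between the carbon of the nitrile oxide and the nitrogen of the nitrile. O6-C7 forms, a new bond between the oxygen of the nitrile oxide and the carbon of the nitrile. Those bonds link the two molecules at both ends, so the product `C=C[c:4]1[n:9][o:6][c:7](COC)[n:1]1` is a five-membered ring running C4, N9, O6, C7, N1 and back to C4.

The three other bonds that change stay as connections between the same atoms. C4-N9 and N1-C7 are drawn triple on the left and are ring bonds on the right, with the triple bond gone. N9-O6 links the same two atoms on both sides, and the formal charges on N9 and O6 are gone from the product. Outside the ring, the vinyl group stays on C4 and the methoxymethyl group stays on C7, each drawn unchanged.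

How far a bond has come means the share that it has made of its change in Wiberg bond order between the path's two ends; energies are electronic, at B3LYP-D3(BJ)/def2-SVP, in the gas phase, counted from the complex of the two partners. The step has a barrier of 16.3 kcal/mol and a reaction energy of -46.1 kcal/mol. The saddle point has C4-N1 at 2.03 Å (bond order 0.32) and O6-C7 at 2.22 Å (bond order 0.22). 23%: so far, on the mean, the two forming bonds have come at the saddle point; over 59 steps of the class, computed alike, the median is 21%, and the middle eight tenths run from 19% to 23%: this step lies at the upper edge of that span, within a point of its end. Of these steps the half with a reaction energy of -52.5 kcal/mol or under has its saddle points at a median of 20%, the other half at 22%: in this class the bonds have come less far at the saddle points of the more downhill steps; this step is of the less downhill half. From class to class: of the 154 classes computed alike, the third whose median reaction energies are the most downhill (-108.0 kcal/mol to -35.0 kcal/mol) has its classes' saddle points at a median of 26%, the middle third 39%, the third at the uphill end (-10.0 kcal/mol to +38.3 kcal/mol) 51%; this step's class, at -52.5 kcal/mol, is of the first third; for related steps textbooks know this direction, the more downhill the earlier the saddle point, as the Hammond postulate. On a next step of this step's class allow for 2 points to either side of the class's median: eight of ten or more of its steps lie within that; less far the more downhill that next step is.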